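`COC(=O)O[C:5](=[CH2:9])[CH2:2][N:6]=[N+:7]=[N-:1]`

A: The carbonate group sits through its oxygen on C5, the middle carbon of the allyl unit, and C5 is bonded to both reacting carbons: `COC(=O)O[C:5](=[CH2:9])[CH2:2][N:6]=[N+:7]=[N-:1]>>COC(=O)O[C:5]([CH2:9][N:1]=[N+:7]=[N-:6])=[CH2:2]`.

B: What stands on those two carbons?

A: C2 is a methylene that carries the azide through N6. C9 is a bare methylene end, double-bonded to C5. The azide chain runs N6, N7, N1, with N1 at its free end.

B: Then what has to change?

A: N1-C9 forms and N6-C2 breaks. C5-C9 drops to a single bond and C2-C5 rises to a double bond. The carbonate stays on C5 on both sides of the arrow.

B: What kind of step is this?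

A: As drawn, from left to right, this step is a [3,3]-sigmatropic shift of an allylic azide (Winstein rearrangement). The molecules on the two sides of this step are the same, though atoms have changed places: the step is degenerate.

B: How long are N1-C9 and N6-C2 at the saddle point?

A: The optimised structure has N1-C9 at 2.06 Å and N6-C2 at 2.04 Å at the transition state. For scale, the ends of the path hold N6-C2 measuring 1.48 Å at the reactant end of the path and N1-C9 measuring 1.47 Å at the product end of the path. A word on the scale for what comes next: bond orders are Wiberg bond orders in the IAO basis and charges are IAO charges, at B3LYP-D3(BJ)/def2-SVP.

B: How far has each of the two bonds come?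

A: The saddle point holds a bond order of 0.39 for N1-C9 at the transition state and a bond order of 0.41 for N6-C2. N1-C9 stands at 41% of its change in bond order, and N6-C2 stands at 58% of its change in bond order.

B: And the allyl carbons?

A: Here the structure has a bond order of 1.41 for C2-C5 beside a bond order of 1.42 for C5-C9.

B: N1 is a free end in the reactant and N6 is bonded to carbon. What charges do they carry?

A: On N1 the calculation has a charge of -0.18 e on N1 at the reactant end of the path, then a charge of -0.28 e on N1 at the transition state. On N6 it has a charge of -0.29 e on N6 at the reactant end of the path, then a charge of -0.28 e on N6 at the transition state.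

B: What does the motion across the saddle point look like?

A: The structure has a single imaginary frequency of 367i cm-1. N1-C9 makes up 48% of the stretching of the two forming and breaking bonds in the imaginary mode, and N6-C2 makes up 52% of the stretching of the two forming and breaking bonds in the imaginary mode.

B: Where does that put it between reactant and product?

A: The saddle point is central, and the path has a single stage.

B: How high is it, and where does the step end?

A: For the energies, what follows is electronic energy at ωB97M-V/def2-TZVP on geometries from B3LYP-D3(BJ)/def2-SVP in the gas phase, with each barrier counted from the reactant at its lowest located minimum, wherever nothing else is named. The climb comes out as a 29.1 kcal/mol barrier in electronic energy above the reactant at its lowest located minimum at ωB97M-V/def2-TZVP//B3LYP-D3(BJ)/def2-SVP in the gas phase. The step closes with a reaction energy of 0.0 kcal/mol in electronic energy between the reactant and the product, each at its lowest located minimum at ωB97M-V/def2-TZVP//B3LYP-D3(BJ)/def2-SVP in the gas phase.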